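`CCOC(=O)[C:5]#[N+:7][O-:6].[CH:9]#[CH:3]`

Question: for this one saddle point, what does a change of level of theory on fixed geometries do to the barrier and to the reaction energy?

The ring of five atoms in which the bonds change at the saddle point, C5, N7, O6, C3 and C9, comes from the two molecules of `CCOC(=O)[C:5]#[N+:7][O-:6].[CH:9]#[CH:3]>>CCOC(=O)[c:5]1[n:7][o:6][cH:3][cH:9]1`. As drawn, from left to right, this step is a 1,3-dipolar cycloaddition of a nitrile oxide to an alkyne.

The left-hand molecule is a chain of three atoms, C5, N7 and O6, with the ester group on C5. N7 bears the formal positive charge and O6 the formal negative one. C5-N7 is drawn as a triple bond, and so is C9-C3 in the second molecule, which has one hydrogen on each carbon. Two bonds form in the step, C5-C9 and O6-C3, and these join the ends of the chain to the two carbons. In the product, C5 still carries the ester group and is bonded to N7 and C9, while O6 is bonded to N7 and C3.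

The saddle point and the minima on both sides were optimised at B3LYP-D3(BJ)/def2-SVP, and each other level is a single point on those geometries. What follows is electronic energy at B3LYP-D3(BJ)/def2-SVP in the gas phase, with each barrier counted from the separated molecules, wherever nothing else is named. What does each step away from the geometry's own level do to the barrier, and how high is the barrier at each level?

Three other levels are open, and the shifts are taken by name. In electronic energy in the gas phase, the change from B3LYP-D3(BJ)/def2-SVP to B3LYP/6-31G(d)//B3LYP-D3(BJ)/def2-SVP raises the barrier, counted from the separated molecules, by 2.6 kcal/mol. Going on to the second of them, in electronic energy in the gas phase, the change from B3LYP-D3(BJ)/def2-SVP to PBE0-D3(BJ)/def2-TZVP//B3LYP-D3(BJ)/def2-SVP raises the barrier, counted from the separated molecules, by 2.1 kcal/mol. For the third, in electronic energy in the gas phase, the change from B3LYP-D3(BJ)/def2-SVP to ωB97X-D/def2-SVP//B3LYP-D3(BJ)/def2-SVP raises the barrier, counted from the separated molecules, by 3.8 kcal/mol.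

Now the barriers themselves, in the same order of levels: with the saddle point and the minima on both sides kept as optimised at B3LYP-D3(BJ)/def2-SVP, the barrier in electronic energy above the separated molecules in the gas phase comes to 7.1 kcal/mol at B3LYP-D3(BJ)/def2-SVP, 9.7 kcal/mol at B3LYP/6-31G(d), 9.2 kcal/mol at PBE0-D3(BJ)/def2-TZVP and 10.9 kcal/mol at ωB97X-D/def2-SVP.

What separates the two sides of the step, the two starting molecules and the ring of `CCOC(=O)c1ccon1`? For these relaxed minima the calculation has a -85.2 kcal/mol reaction energy in electronic energy between the separate, relaxed molecules of the two sides at B3LYP-D3(BJ)/def2-SVP in the gas phase. Next stands a -85.9 kcal/mol reaction energy in electronic energy between the separate, relaxed molecules of the two sides at B3LYP/6-31G(d)//B3LYP-D3(BJ)/def2-SVP in the gas phase. Then comes a -89.8 kcal/mol reaction energy in electronic energy between the separate, relaxed molecules of the two sides at PBE0-D3(BJ)/def2-TZVP//B3LYP-D3(BJ)/def2-SVP in the gas phase. The fourth entry is a -91.5 kcal/mol reaction energy in electronic energy between the separate, relaxed molecules of the two sides at ωB97X-D/def2-SVP//B3LYP-D3(BJ)/def2-SVP in the gas phase.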